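Begin with the two molecules at the reactant end of the path, the way they go into a notebook. One is nitrous oxide, `[N-:5]=[N+:6]=[O:7]`, a chain of three atoms with N5 at one end, N6 in the middle and O7 at the other end. As drawn, N5 carries the negative formal charge and N6 the positive one. The other is an alkyne, `Clc1ccccc1C[C:4]#[CH:1]`. Its triple bond joins C1, which carries the hydrogen, to C4, which carries the methylene group. That methylene group links the alkyne to a benzene ring with a chlorine on the neighbouring ring carbon.

The step as drawn is `[N-:5]=[N+:6]=[O:7].Clc1ccccc1C[C:4]#[CH:1]>>Clc1ccccc1C[c:4]1[n:5][n:6][o:7][cH:1]1`. As drawn, from left to right, this step is a 1,3-dipolar cycloaddition of nitrous oxide to an alkyne.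

Follow the labels across the arrow. O7 ends up bonded to C1 and N5 ends up bonded to C4, so two bonds form, O7-C1 and N5-C4. The chlorinated ring and its methylene group stay on C4 as drawn. The product as drawn holds a five-membered ring. C1-C4, O7-N6 and N6-N5 stay on as links of that ring.

Anyone planning this reaction wants a height and a place on the path, and a height needs ground rules: the level is B3LYP-D3(BJ)/def2-SVP in the gas phase, the energies are given in electronic energy and a barrier is counted from the complex of the two partners, unless something else is named. How far a bond has got needs its own definition too: by bond order is meant the Wiberg bond order in the IAO basis, by charge the IAO charge.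

Look at O7-C1 and N5-C4, the two new bonds: 4% of the way along the stretch of the path in which the bonds change, the electronic energy at B3LYP-D3(BJ)/def2-SVP in the gas phase lies 18.6 kcal/mol above the complex of the two partners; O7-C1 measures 2.39 Å (bond order 0.07), N5-C4 measures 2.37 Å (0.08).

Where does the transition state lie? The transition state lies at 33% of the stretch of the path in which the bonds change.

How high is it? The calculation gives a barrier that comes to 27.2 kcal/mol above the complex of the two partners, in electronic energy at B3LYP-D3(BJ)/def2-SVP in the gas phase. Right beside it stands a barrier that comes to 31.2 kcal/mol above the complex of the two partners, in electronic energy at ωB97M-V/def2-TZVP//B3LYP-D3(BJ)/def2-SVP in the gas phase.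

How early or late is that transition state, going by O7-C1 and N5-C4? Early or late is judged here by the bond orders: on average the two forming bonds have come 27% of their way at the transition state (early under 40%, late over 60%), which makes it early; the place on the way, in per cent of the stretch, is a second measure. Along the path the bonds change in one stage.

Turn again to O7-C1 and N5-C4: 74% of the way along the stretch of the path in which the bonds change, the electronic energy at B3LYP-D3(BJ)/def2-SVP in the gas phase lies 2.7 kcal/mol below the complex of the two partners; O7-C1 measures 1.71 Å (bond order 0.81), N5-C4 measures 1.61 Å (0.94).

The path goes on beyond the point at 74% of that stretch: the energy there is still 39.0 kcal/mol above the minimum at the product end of the path. The step has a reaction energy that comes to -41.7 kcal/mol between the minima at the two ends of the path, in electronic energy at B3LYP-D3(BJ)/def2-SVP in the gas phase.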